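`O=[C:5]1[O:9][CH2:7][C@H:3]1Cl`

Look at the bonds with me. C3-C7 breaks and O9-C5 breaks. That is the bond work of `O=[C:5]1[O:9][CH2:7][C@H:3]1Cl>>O=[C:5]=[CH:3]Cl.[O:9]=[CH2:7]`. You start from `O=[C:5]1[O:9][CH2:7][C@H:3]1Cl`, a ring of four atoms as drawn: C5, O9, C7 and C3. C5 carries the carbonyl oxygen outside the ring, and C3 carries the chlorine.

What remains when the two ring bonds are gone? Two pieces of the old ring. C3-C5 rises to a double bond, and you have `O=[C:5]=[CH:3]Cl`. C7-O9 rises to a double bond, and you have `[O:9]=[CH2:7]`. One molecule has become two, and no atom has changed its partner outside the ring.

Now to the energies, and you need a convention for them. Take it down once: barriers are counted from the reactant at its lowest located minimum; unless something else is named they are given in electronic energy, in the gas phase, at B3LYP-D3(BJ)/def2-SVP. The geometry's own level is B3LYP-D3(BJ)/def2-SVP, where the saddle point and the minima were optimised; each other level is a single point on those structures.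

So here are your questions. How high is the barrier of this ring opening at the geometry's own level? What do the other two levels make of it? And what does each level say of the reaction energy?

Barriers come up front. In the calculation, with the saddle point and the minima on both sides kept as optimised at B3LYP-D3(BJ)/def2-SVP, the barrier in electronic energy above the reactant at its lowest located minimum in the gas phase comes to 53.9 kcal/mol at B3LYP-D3(BJ)/def2-SVP, 54.2 kcal/mol at B3LYP/def2-SVP and 59.6 kcal/mol at M06-2X/6-311+G(d,p).

Next, the reaction energies, in the same order of levels. For the geometry's own level the result is a reaction energy of 40.7 kcal/mol in electronic energy between the separate, relaxed molecules of the two sides at B3LYP-D3(BJ)/def2-SVP in the gas phase. The single point with the dispersion term left out yields a reaction energy of 37.5 kcal/mol in electronic energy between the separate, relaxed molecules of the two sides at B3LYP/def2-SVP//B3LYP-D3(BJ)/def2-SVP in the gas phase. The third level returns a reaction energy of 41.1 kcal/mol in electronic energy between the separate, relaxed molecules of the two sides at M06-2X/6-311+G(d,p)//B3LYP-D3(BJ)/def2-SVP in the gas phase.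

How does each single-point barrier stand against that of the geometry's own level? Take the two in turn. For the one, going from B3LYP-D3(BJ)/def2-SVP to B3LYP/def2-SVP//B3LYP-D3(BJ)/def2-SVP, in electronic energy in the gas phase, moves the barrier, counted from the reactant at its lowest located minimum, by 0.2 kcal/mol, which counts as about the same. For the other, going from B3LYP-D3(BJ)/def2-SVP to M06-2X/6-311+G(d,p)//B3LYP-D3(BJ)/def2-SVP, in electronic energy in the gas phase, raises the barrier, counted from the reactant at its lowest located minimum, by 5.7 kcal/mol.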